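The forecaster had the two drawn structures, the list of bonds that change, and the method to be used. It had no geometry of the saddle point and no energy of any kind.

What the drawings show is plain enough. The starting material `C[c:6]1[n:9][nH][c:4](=O)[n:5]1C` is a five-membered ring holding three nitrogens and two carbons. C4 is the carbonyl carbon. It sits between the nitrogen that carries hydrogen and N5, which carries a methyl group. C6 carries the other methyl group and links N5 to N9. In the product `C/[N:5]=[C:6](\C)[N:9]1N[C:4]1=O` the carbonyl carbon belongs to a three-membered ring made of C4, N9 and the nitrogen that carries hydrogen. To get there C4-N9 forms and N5-C4 breaks. N5 and C6 end up outside the small ring, joined by a double bond, with C6 still attached to N9. The reacting atoms C4, N5, C6 and N9 make a ring of four at the saddle point.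

The forecaster reasoned that the five-membered ring spreads its electrons over all its atoms and that this stabilization would be given up. It thought the three-membered ring would hold its nitrogen lone pairs in a poor position to share with the carbonyl group. The forecaster concluded that the step should run strongly uphill. From that it expected a late transition state, one that would look like the product. The new bond from C4 to N9 was expected to be already rather short. The old bond from C4 to N5 was expected to be stretched well beyond bonding distance. The forecaster argued that the cost would build along the path with no repayment from bond making until near the end, so that the barrier should be very large.

Now to the calculation, geometry to begin with. The path runs in one stage. The saddle point has a single imaginary frequency of 564i cm-1, and it shows C4-N9 at 1.74 Å and N5-C4 at 2.02 Å at the transition state. For scale, the calculation gives N5-C4 at 1.41 Å at the reactant end of the path and C4-N9 at 1.37 Å at the product end of the path.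

How far have the two bonds changed at that point? A word on the terms is needed here: by bond order is meant the Wiberg bond order in the IAO basis, by charge the IAO charge, at B3LYP-D3(BJ)/def2-SVP. The calculation gives C4-N9 with a bond order of 0.49 at the transition state and N5-C4 with a bond order of 0.33. In terms of progress, C4-N9 has made 46% of its change in bond order, and N5-C4 has made 69% of its change in bond order. On average the two forming and breaking bonds stand at 57% of their change in bond order. The other two sides of the four-membered array come out as N5-C6 with a bond order of 1.68 and C6-N9 with a bond order of 1.14. The motion across the saddle can be split between the two bonds as well: C4-N9 makes up 80% of the stretching of the two forming and breaking bonds in the imaginary mode.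

The charges tell where the electrons sit while C4 changes partners. At the start the calculation gives C4 with a charge of 0.45 e at the reactant end of the path, N5 with a charge of -0.16 e and N9 with a charge of -0.25 e. At the top it gives C4 with a charge of 0.54 e at the transition state, N5 with a charge of -0.26 e and N9 with a charge of -0.38 e.

Then the energies, for which a convention is needed: the level is ωB97M-V/def2-TZVP//B3LYP-D3(BJ)/def2-SVP in the gas phase and the energies are given in electronic energy, unless something else is named; a barrier is counted from the minimum at the reactant end of the path. The calculation gives a reaction energy of 69.1 kcal/mol in electronic energy between the minima at the two ends of the path at ωB97M-V/def2-TZVP//B3LYP-D3(BJ)/def2-SVP in the gas phase. For the climb, on this one geometry the barrier in electronic energy above the minimum at the reactant end of the path in the gas phase comes to 96.7 kcal/mol at B3LYP-D3(BJ)/def2-SVP, 94.9 kcal/mol at M06-2X/def2-TZVP and 92.9 kcal/mol at ωB97M-V/def2-TZVP.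

That leaves the four guesses, one at a time. On the new bond, the blind forecast of 1.72 Å for C4-N9 at the transition state came out 0.02 Å too short, which counts as a hit. On the old bond, the forecast of 2.05 Å for N5-C4 came out 0.03 Å too long, which counts as a hit. On the place of the saddle point along the path, the blind forecast that the transition state would be late does not hold: the saddle point is central. On the height of the climb, the blind forecast of 72.0 kcal/mol for the barrier in electronic energy above the minimum at the reactant end of the path at ωB97M-V/def2-TZVP//B3LYP-D3(BJ)/def2-SVP in the gas phase came out 20.9 kcal/mol too low.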